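At the reactant end of the path every bond still stands as drawn in `C/[CH:4]=[CH:6]\[CH2:9][O:8]/[CH:7]=[CH:3]/OC(F)(F)F`. It is an allyl vinyl ether. O8 sits in the middle, tied on one side to the methylene carbon C9 and on the other to the vinyl carbon C7. C7 is double-bonded to C3, and C3 carries the trifluoromethoxy group. On the allyl side C9 is joined to C6, C6 is double-bonded to C4, and C4 carries the methyl group.

The product is `C[C@@H:4]([CH:6]=[CH2:9])[C@H:3](OC(F)(F)F)[CH:7]=[O:8]`, an aldehyde with a terminal vinyl group and two new stereocentres, at C3 and C4. Reading one drawing against the other gives the list of changes. C3-C4 forms. O8-C9 breaks. C7-O8 rises to a double bond and becomes the aldehyde carbonyl. C9-C6 rises to a double bond and becomes the terminal alkene. C3-C7 drops to a single bond, and C6-C4 drops to a single bond as well. The six labelled atoms close a ring of six at the transition state, and the calculation finds it in a chair shape.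

That leaves the questions a drawing cannot settle. How high is the top of the path? Where along the path does it lie? Do the carbon-oxygen break and the carbon-carbon closure go side by side, or one after the other?

Two conventions are needed to follow the path. For the energies, unless something else is named, an energy here is an electronic energy at B3LYP-D3(BJ)/def2-SVP in the gas phase, and a barrier is counted from the minimum at the reactant end of the path. For the bonds, bond orders are Wiberg bond orders in the IAO basis.

The two things to watch in the molecule are the gap between C3 and C4, which has to close, and the link from O8 to C9, which has to open. Looking at both on the way up, at 23% of the stretch of the path in which the bonds change the electronic energy at B3LYP-D3(BJ)/def2-SVP in the gas phase is 19.5 kcal/mol above the minimum at the reactant end of the path, with C3-C4 at 2.55 Å (bond order 0.13), O8-C9 at 1.79 Å (0.60).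

The next thing to look at is the same pair of contacts further along, together with the energy there. In the computed path, at 49% of that stretch the energy is 21.0 kcal/mol, with C3-C4 at 2.31 Å (bond order 0.38), O8-C9 at 2.09 Å (0.27).

Where is the summit among these points? On the position, the transition state comes at 39% of the stretch of the path in which the bonds change. The height of that summit comes out as a barrier of 22.0 kcal/mol in electronic energy above the minimum at the reactant end of the path at B3LYP-D3(BJ)/def2-SVP in the gas phase. A single-point energy on the same geometries gives a barrier of 28.3 kcal/mol in electronic energy above the minimum at the reactant end of the path at ωB97M-V/def2-TZVP//B3LYP-D3(BJ)/def2-SVP in the gas phase.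

That leaves the question of sequence for the two sigma bonds. As for that sequence, along the path O8-C9 changes before C3-C4.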